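`FC(F)(F)c1cccc(/[CH:3]=[CH:7]\[CH2:9][N:2]=[N+:6]=[N-:8])c1`

What changes at the atoms and bonds of this allylic azide in the step drawn, and how does its computed barrier stand in its class? An azide group on the methylene carbon C9 and a substituted benzene ring on C3 flank the carbon-carbon double bond in the step `FC(F)(F)c1cccc(/[CH:3]=[CH:7]\[CH2:9][N:2]=[N+:6]=[N-:8])c1>>FC(F)(F)c1cccc([C@H:3]([N:8]=[N+:6]=[N-:2])[CH:7]=[CH2:9])c1`. The step drawn here, read from left to right, is a [3,3]-sigmatropic shift of an allylic azide (Winstein rearrangement).

The reactant is a cis alkene: C3 and C7 are joined by the double bond, each carries one hydrogen, and the benzene ring on C3 and the methylene carbon C9 on C7 stand on the same side of it. The benzene ring holds a trifluoromethyl group meta to the ring carbon bonded to C3. The azide chain runs from C9 through N2 and N6 to N8, with a formal positive charge on N6 and a formal negative charge on N8. The bond N8-C3 forms and the bond N2-C9 breaks. C7-C3 drops to a single bond, and C9-C7 rises to a double bond. In the product, C3 is a stereocentre drawn with one configuration; it bears its hydrogen, the benzene ring, the azide nitrogen N8 and the vinyl group made up of C7 and C9. C9 is a terminal methylene carbon in the product. N8 is now the uncharged nitrogen bonded to carbon, and the formal negative charge stands on N2, the terminal atom of the azide.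

The structures are the gas-phase ones throughout, and a solvent model is laid on them in single-point calculations; the zero of every barrier is the reactant at its lowest located minimum; one level serves throughout, B3LYP-D3(BJ)/def2-SVP, and the energies are electronic. For this step a barrier of 26.4 kcal/mol in the gas phase stands beside one of 25.1 kcal/mol in a conductor-like polarizable continuum model of acetonitrile, a shift of -1.3 kcal/mol with the change of medium. In the class as counted, 140 steps, the barrier shifts by a median of -1.7 kcal/mol, in eight of ten steps by -2.6 kcal/mol to -0.7 kcal/mol; this step, itself counted, lies within that span. Should a further step of the class come up, the barrier in the conductor-like model of acetonitrile is estimated as the one in the gas phase less 1.7 kcal/mol, the margin being 1.0 kcal/mol (so far does the span reach from its median); that margin is on the change of medium alone; more than half of the median shift is margin here (1.0 kcal/mol of 1.7 kcal/mol): the direction carries to a further step, the size much less so. With this step's own numbers the rule reads 26.4 kcal/mol less 1.7 kcal/mol, or 24.7 kcal/mol; the barrier computed in the conductor-like model of acetonitrile is 25.1 kcal/mol, a distance of 0.4 kcal/mol, inside the margin; without the 1.7 kcal/mol of the rule the gap is 1.3 kcal/mol.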